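Bonds to make in `COC(=O)[C:2]#[N+:6][N-:8]C.N#C[C:7](C#N)=[CH2:4]>>COC(=O)[C:2]1=[N:6][N:8](C)[CH2:4][C:7]1(C#N)C#N`: C2-C7 and N8-C4, both new on the product side. The step drawn here, read from left to right, is a 1,3-dipolar cycloaddition of a nitrile imine to an alkene. Nothing is broken outright. C7-C4 drops to a single bond, and C2-N6, drawn as a triple bond on the left, is a double bond on the right. The left side has two molecules. One is the nitrile imine `COC(=O)[C:2]#[N+:6][N-:8]C`: C2 carries a methyl ester group and is triple-bonded to N6, which has the formal plus charge; N6 is singly bonded to N8, which has the formal minus charge and carries a methyl group. The other is the alkene `N#C[C:7](C#N)=[CH2:4]`: C7 holds two cyano groups, and C4 is a methylene end. C2 bonds to the carbon bearing the cyano groups, and N8 bonds to the methylene end. The right side is one neutral molecule, `COC(=O)[C:2]1=[N:6][N:8](C)[CH2:4][C:7]1(C#N)C#N`, with a five-membered ring running C2, N6, N8, C4, C7 and back to C2. C7 now has four carbon neighbours: C2, C4 and the two cyano carbons. N8 has three neighbours: N6, C4 and its methyl carbon. All energies are electronic energies in the gas phase; the geometries come from B3LYP-D3(BJ)/def2-SVP and stay the same at both levels; by reaction energy is meant the difference between the separate, relaxed molecules of the two sides. This step's reaction energy reads -60.1 kcal/mol at B3LYP-D3(BJ)/def2-SVP and -64.7 kcal/mol at ωB97M-V/def2-TZVP; the shift is -4.6 kcal/mol. For this class (323 counted steps), shifts run from -6.4 kcal/mol to -2.9 kcal/mol in eight cases of ten, with a median of -5.1 kcal/mol; among those counted, this step lies inside that span. On a further step of the class, the class's rule gives its reaction energy at ωB97M-V/def2-TZVP as the one at B3LYP-D3(BJ)/def2-SVP less 5.1 kcal/mol, allowing 2.2 kcal/mol, as far as that span reaches from the median; it is the shift's spread that the margin measures: how near either level comes to the true value is another matter. Applied to this step, the rule turns -60.1 kcal/mol into -65.2 kcal/mol (less 5.1 kcal/mol), where ωB97M-V/def2-TZVP gives -64.7 kcal/mol; 0.5 kcal/mol apart, inside the margin.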